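`C/[N:6]=[C:2](\C)[O:3][c:7]1ccccc1F>>C[N:6]([C:2](C)=[O:3])[c:7]1ccccc1F`

`CCC(=O)c1cccc[c:7]1[O:3]/[C:2](C)=[N:6]/C>>CCC(=O)c1cccc[c:7]1[N:6](C)[C:2](C)=[O:3]`

The two reactions shown share their class: either one, taken from left to right as drawn, is a Chapman rearrangement.

In the fluoro member and the propanoyl member the same four labelled atoms take part: C2, which carries a methyl group; O3; N6, which also carries a methyl group; and C7, a carbon of the benzene ring. On the left-hand side of each reaction stands an aryl imidate, in which O3 links C7 to C2 and C2 is doubly bonded to N6. On the right-hand side stands a tertiary amide, in which N6 is bonded to C7, to C2 and to its methyl group, and C2 is doubly bonded to O3. The right-hand side has a bond that the left-hand side lacks: C7-N6 forms. C7-O3 breaks. O3-C2 rises to a double bond, and C2-N6 drops to a single bond.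

The two members differ in one group on the ring. The fluoro member has a fluorine atom there, and the propanoyl member has a propanoyl group, bonded to the ring through its carbonyl carbon. In each member the group stands on the ring carbon next to C7, on no atom whose bonds change. Beside the group, C7 carries O3 on the left-hand side and N6 on the right-hand side. Neither the fluorine atom nor any atom of the propanoyl group carries a label.

Reaction energies are ranked with their signs, the more negative being the lower, and not ranked at 1.0 kcal/mol or less apart; the four numbers rest on the structures optimised at B3LYP-D3(BJ)/def2-SVP, on which the harmonic frequencies are computed at the same level; one definition serves both members: right-hand side less left-hand side, taken between the reactant and the product, each at its lowest located minimum; the four reaction energies are computed at B3LYP-D3(BJ)/def2-SVP for the gas phase; zero-point correction means adding, for each molecule, the energy that its harmonic vibrations keep at absolute zero.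

Taken in electronic energy, the reaction energy is -21.9 kcal/mol in the fluoro member's case and -19.5 kcal/mol in the propanoyl member's, so that the fluoro member lies 2.4 kcal/mol lower.

In the zero-point-corrected energy, -21.2 kcal/mol is computed as the reaction energy of the fluoro member, -18.8 kcal/mol as that of the propanoyl member: the fluoro member is lower in reaction energy by 2.4 kcal/mol.

The difference, the propanoyl member's reaction energy less the fluoro member's, is itself a reaction energy: that of a formal exchange, the propanoyl member's reaction run forwards and the fluoro member's run backwards.

Between electronic energy and the zero-point-corrected energy the shifts in reaction energy are +0.7 kcal/mol for the fluoro member, +0.7 kcal/mol for the propanoyl member: the difference stays at +2.4 kcal/mol, the same to the tenth.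

Within the class (178 counted pairs from 132 reactions), a reaction energy shifts by 0.6 kcal/mol in the median, a difference by 0.1 kcal/mol (sizes only); eight in ten differences change by 0.2 kcal/mol at most; ranking is possible in electronic energy for 67 pairs: in the zero-point-corrected energy the ranking comes out the same in 63, opposite in none, too close to call in 4; this pair was itself counted.

For a pair of the class that was not counted, take the difference as it stands in electronic energy and use that value in the zero-point-corrected energy: eight pairs out of ten stay within 0.2 kcal/mol; of the 67 ranked pairs the ranking survives in 63; one reaction energy alone shifts by 0.6 kcal/mol in the median, at least double the 0.1 kcal/mol of a difference; whether the harmonic treatment is right in itself, these counts do not say.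

The rule holds exactly here: the difference is the same to the tenth at both settings; the fluoro member stays the lower member, in electronic energy and in the zero-point-corrected energy.

How often such an estimate holds was counted on some computed cases of the class; for further cases it may hold less often.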